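What can be read off before anyone computes a thing? The step as drawn is `C[C:9]1=[CH:4]CC[CH:8]=[CH:6]1.CNC(=O)[CH:7]=[CH2:2]>>CNC(=O)[C@H:7]1[C@@H:4]2CC[C@@H:8]([CH:6]=[C:9]2C)[CH2:2]1`. In the six-membered ring of `C[C:9]1=[CH:4]CC[CH:8]=[CH:6]1`, a methyl group sits on C9, right next to the reacting end C4, and the other reacting end, C8, carries a hydrogen. On `[CH2:2]=[CH:7]C(=O)NC`, C7 bears the methylcarbamoyl group and C2 is a methylene end. What must happen to the bonds? C4-C7 forms, C8-C2 forms, C9-C6 rises to a double bond, and C4-C9, C6-C8 and C7-C2 each drops to a single bond. The step drawn here, read from left to right, is a Diels-Alder reaction.

What height should such a step have? From the structures one would expect the ring to hold the diene ready at no conformational cost. The forecaster reasoned that an amide activates a dienophile more weakly than an ester or an aldehyde. That should put the barrier a little above those cases, though a cyclic diene should compensate. The reaction should be strongly exothermic, since it would trade two pi bonds for two sigma bonds. The forecaster judged that the bicyclic product would pay no severe penalty.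

What has to be agreed on is the convention: unless the sentence names something else, read every energy as electronic energy at ωB97M-V/def2-TZVP on geometries from B3LYP-D3(BJ)/def2-SVP in the gas phase and every barrier as measured from the separated molecules. How high, then, is the saddle point? The calculation gives a barrier that comes to 17.7 kcal/mol in electronic energy above the separated molecules at ωB97M-V/def2-TZVP//B3LYP-D3(BJ)/def2-SVP in the gas phase. On the height of the climb, the blind forecast of 21.0 kcal/mol for the barrier in electronic energy above the separated molecules at ωB97M-V/def2-TZVP//B3LYP-D3(BJ)/def2-SVP in the gas phase lies 3.3 kcal/mol over the calculated value.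

Is that the whole answer, though? It is one number for one saddle point, and the kind of energy can be changed. What of zero-point motion? With it the step shows a barrier that comes to 19.5 kcal/mol in electronic energy with zero-point energy above the separated molecules at ωB97M-V/def2-TZVP//B3LYP-D3(BJ)/def2-SVP in the gas phase. The enthalpy of activation is the difference in enthalpy between the saddle point and its starting point, with zero-point and thermal energy included. In that currency the step carries a barrier that comes to 18.8 kcal/mol in enthalpy above the separated molecules at ωB97M-V/def2-TZVP//B3LYP-D3(BJ)/def2-SVP in the gas phase. A sceptic next asks for free energy. The harmonic treatment yields a barrier that comes to 32.8 kcal/mol in free energy (harmonic, 1 atm) above the separated molecules at ωB97M-V/def2-TZVP//B3LYP-D3(BJ)/def2-SVP in the gas phase. Does the handling of low modes matter? After Grimme the step comes out with a barrier that comes to 33.4 kcal/mol in free energy (low modes after Grimme, 1 atm) above the separated molecules at ωB97M-V/def2-TZVP//B3LYP-D3(BJ)/def2-SVP in the gas phase. And the standard state? That treatment, moved to the concentration standard, arrives at a barrier that comes to 31.5 kcal/mol in free energy (low modes after Grimme, 1 M) above the separated molecules at ωB97M-V/def2-TZVP//B3LYP-D3(BJ)/def2-SVP in the gas phase. Its harmonic counterpart stands at a barrier that comes to 30.9 kcal/mol in free energy (harmonic, 1 M) above the separated molecules at ωB97M-V/def2-TZVP//B3LYP-D3(BJ)/def2-SVP in the gas phase.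

Until now the zero has been the separated molecules. What if the count starts from the complex of the two partners? The climb then appears as a barrier that comes to 23.3 kcal/mol in electronic energy above the complex of the two partners at ωB97M-V/def2-TZVP//B3LYP-D3(BJ)/def2-SVP in the gas phase. In free energy that zero carries a barrier that comes to 25.8 kcal/mol in free energy (low modes after Grimme, 1 M) above the complex of the two partners at ωB97M-V/def2-TZVP//B3LYP-D3(BJ)/def2-SVP in the gas phase. How far apart do the two zeros lie? Counted from the complex of the two partners the barrier in electronic energy at B3LYP-D3(BJ)/def2-SVP in the gas phase is 7.6 kcal/mol higher than counted from the separated molecules. One caution: in a basis of this size each partner borrows the other's basis functions once the two are close, which lowers the complex and the transition state by a few kcal/mol against the separated molecules (basis-set superposition).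

Where does the step lead? The path closes with a -33.6 kcal/mol reaction energy in electronic energy between the minima at the two ends of the path at ωB97M-V/def2-TZVP//B3LYP-D3(BJ)/def2-SVP in the gas phase. It also carries a -30.6 kcal/mol reaction energy in electronic energy between the minima at the two ends of the path at B3LYP-D3(BJ)/def2-SVP in the gas phase. The two sides show a -39.9 kcal/mol reaction energy in electronic energy between the separate, relaxed molecules of the two sides at ωB97M-V/def2-TZVP//B3LYP-D3(BJ)/def2-SVP in the gas phase. The blind forecast of -36.0 kcal/mol for the reaction energy in electronic energy between the separate, relaxed molecules of the two sides at ωB97M-V/def2-TZVP//B3LYP-D3(BJ)/def2-SVP in the gas phase lies 3.9 kcal/mol over the calculated value.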